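Groups at the reacting atoms, read off `COC(=O)c1cccc([C:8]#[N+:2][S-:1])c1.C[CH:7]=[CH2:9]>>COC(=O)c1cccc([C:8]2=[N:2][S:1][CH2:9][C@@H:7]2C)c1`: C8 carries a benzene ring with a methyl ester at the meta position, C7 carries a methyl group and one hydrogen, and C9 is a methylene end with two hydrogens. The step drawn here, read from left to right, is a 1,3-dipolar cycloaddition of a nitrile sulfide to an alkene. One reactant is that aryl ester with its nitrile sulfide unit, a chain of C8, N2 and S1. C8 is triply bonded to N2, N2 bears a formal plus charge, and S1, the terminal atom of the chain, bears a formal minus charge. The other reactant is propene, whose double bond joins C7 and C9. The product side holds one molecule, with a five-membered ring of C8, N2, S1, C9 and C7 and no formal charges. Two bonds form: C8-C7 links the carbon bearing the aryl ring to the methyl-bearing alkene carbon, and S1-C9 links the terminal sulfur to the methylene end. No bond is drawn as breaking outright, and no atom leaves. C8-N2 drops from a triple to a double bond, and C7-C9 drops to a single bond. C7 is a stereocentre on the product side, drawn as one configuration, with its methyl group and its hydrogen as the two substituents outside the ring. The geometries, the harmonic frequencies and the energies all come from one level, B3LYP-D3(BJ)/def2-SVP in the gas phase; the two reaction energies told here are taken between the separate, relaxed molecules of the two sides, as the product side's energy less the reactant side's; the class is one in which two molecules become one; each species counts as an ideal gas at 1 atm, 298.15 K. This step's reaction energy is -45.1 kcal/mol in electronic energy and -27.0 kcal/mol in free energy: a correction of +18.1 kcal/mol. Two molecules end as one, so free motion has turned into vibration: the entropy term alone comes to +15.2 kcal/mol; beside the entropy term stands +2.9 kcal/mol of zero-point energy and thermal enthalpy. Whatever the class, over 22,021 computed steps in which two molecules become one, the largest with 28 non-hydrogen atoms, the median of the corrections is +18.1 kcal/mol and four in five fall between +16.1 kcal/mol and +19.7 kcal/mol; for a step whose class is not counted, that gives: electronic reaction energy plus 18.1 kcal/mol, margin 2.0 kcal/mol. That count is mostly of cycloadditions, though, and a whole class of any kind can lie outside its margin, often at about 15 kcal/mol. Among 792 counted steps of this class the median correction is +17.5 kcal/mol; +16.2 kcal/mol to +18.8 kcal/mol holds four in five; this step lies inside that range. For a further step of the class: add 17.5 kcal/mol to its electronic reaction energy to obtain the one in free energy; margin 1.3 kcal/mol, as far as that range reaches from the median; both margins are on the correction between the two kinds of energy, neither on the level's own error. For this step the coarser estimate, -27.0 kcal/mol, meets the computed value to the tenth. Worked with the class's median, -45.1 kcal/mol plus 17.5 kcal/mol comes to -27.6 kcal/mol, 0.6 kcal/mol from the computed -27.0 kcal/mol, inside the class's margin of 1.3 kcal/mol; on this step the rule by the count of molecules is the closer of the two. On the same geometries the more reliable ωB97M-V/def2-TZVP gives this step an electronic reaction energy of -53.1 kcal/mol.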